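`CC(=O)[C:1](N)([NH2:7])[CH2:9][CH2:4][CH3:5]`

Good, let's take this one from the drawing. Look at C1 and count what sits on it: two amino groups, one of them built on N7, an acetyl group, and a propyl chain. Walk along that chain and you meet C9, the methylene on C1, then C4, then C5, the terminal methyl carbon. On N7 sits H7, the hydrogen we care about. Now the reaction as drawn: `CC(=O)[C:1](N)([NH2:7])[CH2:9][CH2:4][CH3:5]>>[H]/[N:7]=[C:1](\N)C(C)=O.[CH2:4]=[CH2:9].[CH4:5]`. What do you see on the right? One molecule has become three: `[H]/[N:7]=[C:1](\N)C(C)=O`, which keeps C1, N7, the acetyl group and the second amino group; `[CH2:4]=[CH2:9]`, built from C4 and C9; and `[CH4:5]`, built from C5 and H7.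

Which bonds does that take? N7-H7 breaks, C1-C9 breaks and C4-C5 breaks. C5-H7 forms. C1-N7 rises to a double bond and C9-C4 rises to a double bond. Follow the atoms round and you close a loop: C1, N7, H7, C5, C4, C9 and back to C1. In the transition state, these reacting atoms form a ring of six atoms.

That gives us our questions. How high is the climb? Where on the path does the transition state lie? Of the two carbon-carbon bonds, which one moves first? And do the bonds change together or one after the other?

Before we set off, you need two conventions. What follows is electronic energy at B3LYP-D3(BJ)/def2-SVP in the gas phase wherever nothing else is named, with each barrier counted from the minimum at the reactant end of the path. Bond orders are Wiberg bond orders in the IAO basis.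

Let's walk the path from the reactant end. At our opening stop, keep your eyes on the two carbon-carbon bonds of the chain, C1-C9 and C4-C5, and on H7 with its two partners, N7 and C5. 27% into the stretch of the path in which the bonds change, the electronic energy at B3LYP-D3(BJ)/def2-SVP in the gas phase stands at 51.4 kcal/mol above the minimum at the reactant end of the path; C5-H7 is 1.92 Å long (bond order 0.03), N7-H7 is 1.00 Å long (0.88), C1-C9 is 2.14 Å long (0.57), C4-C5 is 1.71 Å long (0.97).

Now the question of sequence. Which carbon-carbon bond goes first? Along the path C1-C9 changes before C4-C5. You can put a place on each of them: C1-C9 is half changed at 39% of the stretch of the path in which the bonds change, and C4-C5 is half changed at 66% of that stretch.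

Where, then, is the saddle point? The transition state comes at 73% of that stretch, and judged by how far the bond changes have come, the transition state is central. How high is it? The climb to that point comes out as an 85.6 kcal/mol barrier in electronic energy above the minimum at the reactant end of the path at B3LYP-D3(BJ)/def2-SVP in the gas phase, next to a 99.6 kcal/mol barrier in electronic energy above the minimum at the reactant end of the path at ωB97M-V/def2-TZVP//B3LYP-D3(BJ)/def2-SVP in the gas phase.

Back to the hydrogen. Do N7-H7 and C5-H7 go their separate ways? Along the path N7-H7 and C5-H7 change together. And how do these two stand against the carbon skeleton? Along the path C4-C5 changes before C5-H7, and along the path C4-C5 changes before N7-H7. For the step as a whole, along the path the bonds change in one stage.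

Now look at H7 once more, and at the two carbon-carbon contacts, at our closing stop. 98% into the stretch of the path in which the bonds change, the electronic energy at B3LYP-D3(BJ)/def2-SVP in the gas phase stands at 52.2 kcal/mol above the minimum at the reactant end of the path; C5-H7 is 1.09 Å long (bond order 0.86), N7-H7 is 1.74 Å long (0.09), C1-C9 is 2.64 Å long (0.02), C4-C5 is 2.53 Å long (0.03). The point at 98% of that stretch is not the path's end: its energy stands 29.6 kcal/mol above the minimum at the product end of the path. The calculation gives a reaction energy of 22.6 kcal/mol in electronic energy between the minima at the two ends of the path at B3LYP-D3(BJ)/def2-SVP in the gas phase.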